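`CC/[CH:5]=[N+:4](/C)[O-:9].C[C:6]#[C:2]C=O`

We start with the ring of atoms in which the bonds change: at the saddle point the reacting atoms C5, N4, O9, C6 and C2 form a ring of five atoms. Let us write the step on the board as drawn: `CC/[CH:5]=[N+:4](/C)[O-:9].C[C:6]#[C:2]C=O>>CC[C@H:5]1[N:4](C)[O:9][C:6](C)=[C:2]1C=O`. On the left, C5 carries the ethyl group and a double bond to N4, and N4, with its positive formal charge, carries a methyl group and O9, which has the negative formal charge. In the other molecule, C6 and C2 share a triple bond; C6 carries a methyl group and C2 the formyl group. Reading across the arrow, C5-C2 forms and O9-C6 forms. C5-N4 drops to a single bond, and C2-C6 stands as a double bond in the product. The step drawn here, read from left to right, is a 1,3-dipolar cycloaddition of a nitrone to an alkyne.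

The saddle point and the minima on both sides were optimised at B3LYP-D3(BJ)/def2-SVP in the gas phase, and each other level on our board is a single point on those geometries. How high is the saddle point above the separated molecules? And what does each other level give for that barrier and for the reaction energy?

Unless the sentence names something else, read every energy as electronic energy at B3LYP-D3(BJ)/def2-SVP in the gas phase and every barrier as measured from the separated molecules. For the saddle point the calculation gives a 2.5 kcal/mol barrier in electronic energy above the separated molecules at B3LYP-D3(BJ)/def2-SVP in the gas phase. Across the whole step we write down a reaction energy that comes to -58.7 kcal/mol in electronic energy between the separate, relaxed molecules of the two sides at B3LYP-D3(BJ)/def2-SVP in the gas phase.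

We turn to B3LYP-D3(BJ)/6-31G(d), on those geometries. For the two sides of the arrow this single point puts on the board a reaction energy that comes to -60.1 kcal/mol in electronic energy between the separate, relaxed molecules of the two sides at B3LYP-D3(BJ)/6-31G(d)//B3LYP-D3(BJ)/def2-SVP in the gas phase. Going from B3LYP-D3(BJ)/def2-SVP to B3LYP-D3(BJ)/6-31G(d)//B3LYP-D3(BJ)/def2-SVP, in electronic energy in the gas phase, moves the barrier, counted from the separated molecules, by 0.7 kcal/mol: the two values count as about the same. The saddle point now carries a 1.8 kcal/mol barrier in electronic energy above the separated molecules at B3LYP-D3(BJ)/6-31G(d)//B3LYP-D3(BJ)/def2-SVP in the gas phase. Beside it on the board goes a 12.8 kcal/mol barrier in electronic energy above the complex of the two partners at B3LYP-D3(BJ)/6-31G(d)//B3LYP-D3(BJ)/def2-SVP in the gas phase. One caution: in a basis of this size each partner borrows the other's basis functions once the two are close, which lowers the complex and the transition state by a few kcal/mol against the separated molecules (basis-set superposition).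

What does PBE0-D3(BJ)/def2-SVP give? The saddle point comes out with a 0.8 kcal/mol barrier in electronic energy above the separated molecules at PBE0-D3(BJ)/def2-SVP//B3LYP-D3(BJ)/def2-SVP in the gas phase. Beside it we write an 11.3 kcal/mol barrier in electronic energy above the complex of the two partners at PBE0-D3(BJ)/def2-SVP//B3LYP-D3(BJ)/def2-SVP in the gas phase. Going from B3LYP-D3(BJ)/def2-SVP to PBE0-D3(BJ)/def2-SVP//B3LYP-D3(BJ)/def2-SVP, in electronic energy in the gas phase, lowers the barrier, counted from the separated molecules, by 1.7 kcal/mol. For the two sides of the arrow there is a reaction energy that comes to -65.8 kcal/mol in electronic energy between the separate, relaxed molecules of the two sides at PBE0-D3(BJ)/def2-SVP//B3LYP-D3(BJ)/def2-SVP in the gas phase.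

Next on the board is M06-2X/def2-TZVP. Its single point gives the saddle point an 8.2 kcal/mol barrier in electronic energy above the separated molecules at M06-2X/def2-TZVP//B3LYP-D3(BJ)/def2-SVP in the gas phase. Going from B3LYP-D3(BJ)/def2-SVP to M06-2X/def2-TZVP//B3LYP-D3(BJ)/def2-SVP, in electronic energy in the gas phase, raises the barrier, counted from the separated molecules, by 5.7 kcal/mol. The step as a whole carries a reaction energy that comes to -55.9 kcal/mol in electronic energy between the separate, relaxed molecules of the two sides at M06-2X/def2-TZVP//B3LYP-D3(BJ)/def2-SVP in the gas phase.

Two levels remain, ωB97X-D/6-311+G(d,p) and ωB97X-D/def2-TZVP, and we take them in that sequence. We write an 8.2 kcal/mol barrier in electronic energy above the separated molecules at ωB97X-D/6-311+G(d,p)//B3LYP-D3(BJ)/def2-SVP in the gas phase for the saddle point. Going from B3LYP-D3(BJ)/def2-SVP to ωB97X-D/6-311+G(d,p)//B3LYP-D3(BJ)/def2-SVP, in electronic energy in the gas phase, raises the barrier, counted from the separated molecules, by 5.7 kcal/mol. The step as a whole has a reaction energy that comes to -57.5 kcal/mol in electronic energy between the separate, relaxed molecules of the two sides at ωB97X-D/6-311+G(d,p)//B3LYP-D3(BJ)/def2-SVP in the gas phase. With the remaining level, the saddle point has a 9.8 kcal/mol barrier in electronic energy above the separated molecules at ωB97X-D/def2-TZVP//B3LYP-D3(BJ)/def2-SVP in the gas phase. Going from B3LYP-D3(BJ)/def2-SVP to ωB97X-D/def2-TZVP//B3LYP-D3(BJ)/def2-SVP, in electronic energy in the gas phase, raises the barrier, counted from the separated molecules, by 7.3 kcal/mol. Under it, for the whole step, we write a reaction energy that comes to -56.8 kcal/mol in electronic energy between the separate, relaxed molecules of the two sides at ωB97X-D/def2-TZVP//B3LYP-D3(BJ)/def2-SVP in the gas phase.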